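`C[C:3]#[N+:8][S-:9].CC(=O)c1ccc([C:6]#[CH:1])cc1>>CC(=O)c1ccc(-[c:6]2[c:3](C)[n:8][s:9][cH:1]2)cc1`

`C[C:3]#[N+:8][S-:9].FC(F)(F)[C:6]#[CH:1]>>C[c:3]1[n:8][s:9][cH:1][c:6]1C(F)(F)F`

One class holds both reactions shown: taken from left to right as drawn, either one is a 1,3-dipolar cycloaddition of a nitrile sulfide to an alkyne.

One group is swapped between the two structures: the 4-acetylphenyl member carries a 4-acetylphenyl group on C6 where the trifluoromethyl member carries a trifluoromethyl group. The left-hand side of each member holds two molecules. One is the nitrile sulfide, with a methyl group on C3, C3 triple-bonded to N8, and N8 bonded to S9. The other is a terminal alkyne, C6 triple-bonded to C1, with a hydrogen on C1 and the swapped group on C6. The right-hand side of each member is a single molecule built on a five-membered ring of three carbons, one nitrogen and one sulfur. Its ring atoms run C6, C3, N8, S9, C1 and back to C6. For both members, two new bonds stand on the right-hand side: C3-C6 forms and S9-C1 forms. No pair of labelled atoms is parted as drawn, yet two triple bonds are gone: C3-N8 and C6-C1 each stand as ring bonds on the right-hand side. The swapped group sits directly on C6 on both sides, an atom whose bonds change. On the right-hand side, that makes it a neighbour of C3 and C1 in the ring. In the trifluoromethyl member, the group's carbon, bearing three fluorines, is bonded straight to C6. In the 4-acetylphenyl member, a benzene ring carbon is bonded to C6, and the acetyl group stands further off, para to that carbon.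

Only the medium changes; the reaction energies stay electronic and at B3LYP-D3(BJ)/def2-SVP; reactants and products keep their gas-phase structures, and the solvent model is applied to these in a single-point calculation; a reaction energy is, for both members, the difference between the separate, relaxed molecules of the two sides, left-hand side subtracted from right-hand side; reaction energies are ranked with their signs, the more negative being the lower, and not ranked at 1.0 kcal/mol or less apart.

The reaction energies in the gas phase are -78.6 kcal/mol (the 4-acetylphenyl member) and -87.7 kcal/mol (the trifluoromethyl member); the two differ by 9.1 kcal/mol, with the trifluoromethyl member the lower.

Taken in a conductor-like polarizable continuum model of acetonitrile, the reaction energy is -73.5 kcal/mol in the 4-acetylphenyl member's case and -82.2 kcal/mol in the trifluoromethyl member's; the trifluoromethyl member's reaction energy is the lower of the two, by 8.7 kcal/mol.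

Subtracting the 4-acetylphenyl member's reaction energy from the trifluoromethyl member's gives the energy of a formal exchange: the trifluoromethyl member's reaction forwards, the 4-acetylphenyl member's backwards.

Putting the conductor-like model of acetonitrile in place of the gas phase shifts the 4-acetylphenyl member's reaction energy by +5.1 kcal/mol and the trifluoromethyl member's by +5.5 kcal/mol; with its sign, the difference is -9.1 kcal/mol before and -8.7 kcal/mol after the change, 0.4 kcal/mol apart.

Within the class (434 counted pairs from 325 reactions), one reaction energy shifts by 3.4 kcal/mol and a pair's difference by 0.4 kcal/mol (median sizes); in eight pairs out of ten the difference changes by 0.9 kcal/mol at most; a lower member can be named in the gas phase in 229 pairs: in the conductor-like model of acetonitrile the same member is lower in 196, the other in 6, and the call is too close in 27; the pairs counted for the class include this pair.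

For a pair of the class that was not counted, take the difference as it stands in the gas phase and use that value in the conductor-like model of acetonitrile: eight pairs out of ten stay within 0.9 kcal/mol; the lower member stays the lower in 196 of 229 pairs that can be ranked; for a single reaction energy the median shift is 3.4 kcal/mol: at least twice a difference's 0.4 kcal/mol; the accuracy of the continuum model is not what these counts test.

For this pair the rule is off by 0.4 kcal/mol, a miss within the 0.9 kcal/mol that covers eight pairs in ten; the ranking is the same both times: the trifluoromethyl member lies lower in the gas phase and in the conductor-like model of acetonitrile.

How often such an estimate holds was counted on some computed cases of the class; for further cases it may hold less often.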